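In the step `CCOC(=O)[C:2]#[N+:8][S-:6].C[C:7]1=[CH:5]C1>>CCOC(=O)[C:2]1=[N:8][S:6][C@H:5]2C[C@@:7]12C`, an ethyl ester group sits on C2, the carbon end of the chain of C2, N8 and S6, and a methyl group sits on C7 of the three-membered ring, while the other alkene carbon, C5, carries one hydrogen. As drawn, N8 bears a formal positive charge and S6 a formal negative one. As drawn, from left to right, this step is a 1,3-dipolar cycloaddition of a nitrile sulfide to an alkene. Two bonds form, C2-C7 and S6-C5, while C2-N8 drops from a triple to a double bond and C7-C5 drops to a single bond. The product as drawn holds a five-membered ring fused to a three-membered ring.

From the structures one would expect the ester group to pull electron density out of the dipole and to lower its unoccupied orbital. The forecaster reasoned that the ring alkene would have a high-lying occupied orbital and that the orbital gap would be small. It thought that the nitrile sulfide would gain a great deal by becoming two ordinary sigma bonds and an imine. The forecaster argued that the ring double bond would give up its angle distortion on becoming a single bond. The forecaster expected a low barrier above the separated molecules and a strongly downhill reaction.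

How high is the saddle point between these two molecules? Throughout, energies are given in electronic energy at ωB97M-V/def2-TZVP//B3LYP-D3(BJ)/def2-SVP in the gas phase, unless something else is named, and a barrier is counted from the separated molecules. The calculation finds a barrier of 6.0 kcal/mol in electronic energy above the separated molecules at ωB97M-V/def2-TZVP//B3LYP-D3(BJ)/def2-SVP in the gas phase. The blind forecast of 7.0 kcal/mol for the barrier in electronic energy above the separated molecules at ωB97M-V/def2-TZVP//B3LYP-D3(BJ)/def2-SVP in the gas phase came out 1.0 kcal/mol too high, which counts as a hit.

That number is one of several for the same saddle point. Next in line stands a barrier of 6.7 kcal/mol in electronic energy with zero-point energy above the separated molecules at ωB97M-V/def2-TZVP//B3LYP-D3(BJ)/def2-SVP in the gas phase. The enthalpy of activation is the difference in enthalpy between the saddle point and the starting molecules, which takes the electronic energy and includes the zero-point energy, the thermal energy and the pressure-volume term. For this quantity the computed value is a barrier of 6.4 kcal/mol in enthalpy above the separated molecules at ωB97M-V/def2-TZVP//B3LYP-D3(BJ)/def2-SVP in the gas phase. Free energy comes next, with a barrier of 18.8 kcal/mol in free energy (harmonic, 1 atm) above the separated molecules at ωB97M-V/def2-TZVP//B3LYP-D3(BJ)/def2-SVP in the gas phase. The treatment of the low modes then brings a barrier of 19.6 kcal/mol in free energy (low modes after Grimme, 1 atm) above the separated molecules at ωB97M-V/def2-TZVP//B3LYP-D3(BJ)/def2-SVP in the gas phase. A change of standard state brings a barrier of 16.9 kcal/mol in free energy (harmonic, 1 M) above the separated molecules at ωB97M-V/def2-TZVP//B3LYP-D3(BJ)/def2-SVP in the gas phase. With both the low modes and the standard state treated in this way, the calculation arrives at a barrier of 17.7 kcal/mol in free energy (low modes after Grimme, 1 M) above the separated molecules at ωB97M-V/def2-TZVP//B3LYP-D3(BJ)/def2-SVP in the gas phase.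

All of these counts begin at the separated molecules. The minimum at the reactant end of the path, the complex of the two partners, is a starting point of its own. Counted from there, the saddle point stands at a barrier of 11.1 kcal/mol in electronic energy above the complex of the two partners at ωB97M-V/def2-TZVP//B3LYP-D3(BJ)/def2-SVP in the gas phase. The same starting point, with the low modes after Grimme, yields a barrier of 12.4 kcal/mol in free energy (low modes after Grimme, 1 atm) above the complex of the two partners at ωB97M-V/def2-TZVP//B3LYP-D3(BJ)/def2-SVP in the gas phase.

Where does the step lead? The path closes with a reaction energy in electronic energy between the minima at the two ends of the path at ωB97M-V/def2-TZVP//B3LYP-D3(BJ)/def2-SVP in the gas phase that comes to -77.8 kcal/mol. The geometry level has a reaction energy in electronic energy between the minima at the two ends of the path at B3LYP-D3(BJ)/def2-SVP in the gas phase that comes to -65.6 kcal/mol. The two sides show a reaction energy in electronic energy between the separate, relaxed molecules of the two sides at ωB97M-V/def2-TZVP//B3LYP-D3(BJ)/def2-SVP in the gas phase that comes to -82.9 kcal/mol. The blind forecast of -62.0 kcal/mol for the reaction energy in electronic energy between the separate, relaxed molecules of the two sides at ωB97M-V/def2-TZVP//B3LYP-D3(BJ)/def2-SVP in the gas phase came out 20.9 kcal/mol too high.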